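Before anything is claimed, look at what is drawn: `C[BH-:1](C)[N+:8](C)=[CH2:6]>>C[B:1](C)[N:8](C)[CH3:6]`. B1 carries two methyl groups and H1, and it bears the formal negative charge. N8 carries one methyl group and the formal positive charge, and it stands between B1 and C6. C6 is an unsubstituted methylene end, double-bonded to N8. Comparing the two sides, the B1-H1 bond breaks, the H1-C6 bond forms, and C6-N8 drops to a single bond.

The step drawn here, read from left to right, is a hydride shift from boron to carbon in the Lewis adduct of a borane and an imine. The step starts from the Lewis adduct of the borane and the imine, and the B-N bond stays; this calculation treats that adduct alone, in the gas phase.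

What could one say about this step from the drawing alone? The forecaster reasoned that H1 must pass over the boron-nitrogen bond. It thought this passage would be the main cost. The forecaster judged that the methyl groups on B1 would make the hydride reasonably ready to leave. It reasoned that C6 would be a very good acceptor, already close to the hydride. The product was expected to gain a strong carbon-hydrogen bond and a boron-nitrogen pi interaction. The forecaster reasoned that the penalty of charge separation would vanish as well. It expected these gains to outweigh the lost boron-hydrogen bond and iminium pi bond.

Those are arguments, and a number needs a definition first. What exactly is being counted? What follows is electronic energy at ωB97M-V/def2-TZVP on geometries from B3LYP-D3(BJ)/def2-SVP in the gas phase wherever nothing else is named, with each barrier counted from the reactant at its lowest located minimum. How high, then, is the saddle point? The calculation arrives at a barrier of 27.4 kcal/mol in electronic energy above the reactant at its lowest located minimum at ωB97M-V/def2-TZVP//B3LYP-D3(BJ)/def2-SVP in the gas phase. The blind forecast of 18.0 kcal/mol for the barrier in electronic energy above the reactant at its lowest located minimum at ωB97M-V/def2-TZVP//B3LYP-D3(BJ)/def2-SVP in the gas phase came out 9.4 kcal/mol too low.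

Is a bare electronic energy the whole answer? Counting zero-point motion, the step has a barrier of 26.0 kcal/mol in electronic energy with zero-point energy above the reactant at its lowest located minimum at ωB97M-V/def2-TZVP//B3LYP-D3(BJ)/def2-SVP in the gas phase. The next kind of energy to check is enthalpy, where the step shows a barrier of 25.8 kcal/mol in enthalpy above the reactant at its lowest located minimum at ωB97M-V/def2-TZVP//B3LYP-D3(BJ)/def2-SVP in the gas phase. And the free energy? Here the saddle point stands at a barrier of 27.0 kcal/mol in free energy (harmonic, 1 atm) above the reactant at its lowest located minimum at ωB97M-V/def2-TZVP//B3LYP-D3(BJ)/def2-SVP in the gas phase.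

Soft vibrations deserve suspicion, and the treatment of low modes after Grimme places each vibration's entropy between that of a harmonic oscillator and that of a free rotor, closer to the rotor the softer the vibration, while zero-point energy and enthalpy stay harmonic. That treatment yields a barrier of 26.4 kcal/mol in free energy (low modes after Grimme, 1 atm) above the reactant at its lowest located minimum at ωB97M-V/def2-TZVP//B3LYP-D3(BJ)/def2-SVP in the gas phase. And the standard state? The harmonic count gives a barrier of 27.0 kcal/mol in free energy (harmonic, 1 M) above the reactant at its lowest located minimum at ωB97M-V/def2-TZVP//B3LYP-D3(BJ)/def2-SVP in the gas phase, and the low-mode count gives a barrier of 26.4 kcal/mol in free energy (low modes after Grimme, 1 M) above the reactant at its lowest located minimum at ωB97M-V/def2-TZVP//B3LYP-D3(BJ)/def2-SVP in the gas phase.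

Is the answer tied to one level of theory? Keeping the structures of the saddle point and of the minima on both sides as B3LYP-D3(BJ)/def2-SVP gave them, the barrier in electronic energy above the reactant at its lowest located minimum in the gas phase is 28.3 kcal/mol at B3LYP-D3(BJ)/def2-SVP, 28.2 kcal/mol at B3LYP/6-31G(d), 28.5 kcal/mol at B3LYP-D3(BJ)/def2-TZVP and 27.4 kcal/mol at ωB97M-V/def2-TZVP. Checked one change at a time, going from B3LYP-D3(BJ)/def2-SVP to B3LYP/6-31G(d)//B3LYP-D3(BJ)/def2-SVP, in electronic energy in the gas phase, moves the barrier, counted from the reactant at its lowest located minimum, by 0.1 kcal/mol, which counts as about the same. A second check: going from B3LYP-D3(BJ)/def2-SVP to B3LYP-D3(BJ)/def2-TZVP//B3LYP-D3(BJ)/def2-SVP, in electronic energy in the gas phase, moves the barrier, counted from the reactant at its lowest located minimum, by 0.2 kcal/mol, which counts as about the same.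

What of a surrounding medium? Four continuum settings answer that, two for each solvent. First, going from the gas phase to a conductor-like polarizable continuum model of toluene at B3LYP-D3(BJ)/def2-SVP, in electronic energy, raises the barrier, counted from the reactant at its lowest located minimum, by 1.5 kcal/mol. Second, going from the gas phase to the SMD (solvation model based on density) continuum model of toluene at B3LYP-D3(BJ)/def2-SVP, in electronic energy, raises the barrier, counted from the reactant at its lowest located minimum, by 1.7 kcal/mol. Third, going from the gas phase to a conductor-like polarizable continuum model of acetonitrile at B3LYP-D3(BJ)/def2-SVP, in electronic energy, raises the barrier, counted from the reactant at its lowest located minimum, by 2.9 kcal/mol. Fourth, going from the gas phase to the SMD (solvation model based on density) continuum model of acetonitrile at B3LYP-D3(BJ)/def2-SVP, in electronic energy, raises the barrier, counted from the reactant at its lowest located minimum, by 3.3 kcal/mol.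

Where does the step lead? The geometry's own level shows a reaction energy of -35.7 kcal/mol in electronic energy between the minima at the two ends of the path at B3LYP-D3(BJ)/def2-SVP in the gas phase. The path has a reaction energy of -35.5 kcal/mol in electronic energy between the minima at the two ends of the path at ωB97M-V/def2-TZVP//B3LYP-D3(BJ)/def2-SVP in the gas phase. The relaxed molecules have a reaction energy of -35.3 kcal/mol in electronic energy between the separate, relaxed molecules of the two sides at ωB97M-V/def2-TZVP//B3LYP-D3(BJ)/def2-SVP in the gas phase. The blind forecast of -32.0 kcal/mol for the reaction energy in electronic energy between the separate, relaxed molecules of the two sides at ωB97M-V/def2-TZVP//B3LYP-D3(BJ)/def2-SVP in the gas phase came out 3.3 kcal/mol too high.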